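The forecaster saw only the two drawn structures, the list of bonds that change, and the level and medium of the calculation; no computed energy, length or bond order was available to it. The reactant is `[H]/N=[CH:9]/[CH2:1][C:6](C(C)(C)O)=[O:5]` and the product is `[H]/N=[CH:9]/[O:5][C:6](C(C)(C)O)=[CH2:1]`. In the reactant, the iminomethyl carbon C9 is bonded to the methylene carbon C1, which is bonded to the carbonyl carbon C6; C6 also bears O5 and the carbon that carries two methyl groups and a hydroxyl group. In the product, C9 is attached to O5. C9-C1 breaks and C9-O5 forms. C6-O5 drops to a single bond, and C6-C1 rises to a double bond. The reacting atoms C9, C1, C6 and O5 form a ring of four atoms at the transition state.

The forecaster reasoned that a carbon group shifting across the three-atom backbone in such a ring would lack an orbital match between the breaking and the forming bond. It reasoned that the shift should therefore be costly, and that the carbon-nitrogen double bond on C9 could soften the penalty only in part. The forecaster judged the alcohol-bearing group on C6 to be a bystander to the mechanism. The forecaster argued that the product would give up a strong carbon-oxygen double bond for a carbon-carbon double bond and a carbon-oxygen single bond, so that the step should cost energy. The forecaster inferred that the transition state would lie toward the product side, and it expected the new bond to oxygen to be advanced and the old bond to carbon to be stretched there.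

The geometry comes next. The migrating carbon starts with C9-C1 at 1.50 Å at the reactant end of the path, and the optimised saddle point has C9-C1 at 2.03 Å at the transition state. The forecast of 2.15 Å for C9-C1 was 0.12 Å too long, which counts as a hit. On the oxygen side, the same structure shows C9-O5 at 1.75 Å, and the path ends with C9-O5 at 1.36 Å at the product end of the path. For this forming bond, the blind forecast of 1.95 Å for C9-O5 at the transition state was 0.20 Å too long.

How far have the bonds come at the saddle point? Throughout, by bond order is meant the Wiberg bond order in the IAO basis, by charge the IAO charge, at B3LYP-D3(BJ)/def2-SVP. In these terms, C9-O5 has made 49% of its change in bond order at the transition state, and C9-C1 has made 54% of its change in bond order. The two forming and breaking bonds have made 52% of their change in bond order on average. As to the place of the saddle point on the path, the blind forecast that the transition state would be late does not hold: this is a central transition state.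

The remaining question is the height of the saddle point. As a convention, energies are given in electronic energy at ωB97M-V/def2-TZVP//B3LYP-D3(BJ)/def2-SVP in the gas phase, unless something else is named, and a barrier is counted from the minimum at the reactant end of the path. The products lie at a reaction energy of 12.4 kcal/mol in electronic energy between the minima at the two ends of the path at ωB97M-V/def2-TZVP//B3LYP-D3(BJ)/def2-SVP in the gas phase. The calculation finds a barrier in electronic energy above the minimum at the reactant end of the path at ωB97M-V/def2-TZVP//B3LYP-D3(BJ)/def2-SVP in the gas phase that comes to 71.2 kcal/mol. Regarding this climb, the blind forecast of 48.0 kcal/mol for the barrier in electronic energy above the minimum at the reactant end of the path at ωB97M-V/def2-TZVP//B3LYP-D3(BJ)/def2-SVP in the gas phase was 23.2 kcal/mol too low.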